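Notes to self on the diazo plus alkyne ring closure. The forecaster could see only the drawn structures, the list of bonds that change, and the level and medium asked for; it saw none of the computed energies, lengths or bond orders. The reaction as drawn is `COC(=O)[C:9](C#N)=[N+:5]=[N-:6].FC(F)(F)[C:2]#[CH:3]>>COC(=O)[C@:9]1(C#N)[N:5]=[N:6][C:2](C(F)(F)F)=[CH:3]1`. To fix the names: partner A is `COC(=O)[C:9](C#N)=[N+:5]=[N-:6]`, which bears N5, N6 and C9, and partner B is `[CH:3]#[C:2]C(F)(F)F`, which bears C2 and C3. From the drawing, C9 carries the ester group and the cyano group, C2 carries the trifluoromethyl group, and C3 carries only a hydrogen. C9-C3 forms and N6-C2 forms, so a five-membered ring closes and C9 ends up with four carbon or nitrogen neighbours.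

Now the forecast, retold. The forecaster reasoned that the ester and cyano groups on C9 pull electron density out of the dipole and make it a poor donor. It reasoned that the trifluoromethyl group makes the alkyne a poor donor too. With both partners depleted in this way, the forecaster expected neither frontier interaction to be strong, and the barrier should then sit above that of a plainer diazo ester with a plain alkyne. On the lengths, the forecaster thought C9 the more nucleophilic end of the dipole and C3 the natural point of attack, since the developing negative character would then sit on C2 next to the trifluoromethyl group. It therefore expected C9-C3 to be shorter than N6-C2 at the saddle point, and it expected the two groups on C9 to temper the difference. From the barrier it had in mind and from the heat of ring closure it assumed, the forecaster judged that the transition state would be central.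

Next, the calculation, geometry before energy. The optimised saddle point has a C9-C3 distance of 2.22 Å at the transition state, and the forecast of 2.25 Å for C9-C3 came out 0.03 Å too long, which counts as a hit. The other new contact shows an N6-C2 distance of 2.18 Å; here the forecast of 2.50 Å for N6-C2 came out 0.32 Å too long. The stationary point carries a single imaginary frequency of 453i cm-1.

For the energy a convention is needed: energies are given in electronic energy at ωB97M-V/def2-TZVP//B3LYP-D3(BJ)/def2-SVP in the gas phase, unless something else is named, and a barrier is counted from the separated molecules. Across the functionals tried on this one geometry, the barrier in electronic energy above the separated molecules in the gas phase, always with the saddle point and the minima on both sides as optimised at B3LYP-D3(BJ)/def2-SVP, comes to 14.7 kcal/mol at B3LYP-D3(BJ)/def2-SVP, 13.0 kcal/mol at B3LYP-D3(BJ)/6-31G(d), 17.2 kcal/mol at M06-2X/6-31G(d), 20.0 kcal/mol at ωB97X-D/6-311+G(d,p) and 19.3 kcal/mol at ωB97M-V/def2-TZVP. On that quantity, the blind forecast of 22.0 kcal/mol for the barrier in electronic energy above the separated molecules at ωB97M-V/def2-TZVP//B3LYP-D3(BJ)/def2-SVP in the gas phase came out 2.7 kcal/mol too high.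

What remains is where the saddle point lies along the path. One definition beforehand: by bond order is meant the Wiberg bond order in the IAO basis, by charge the IAO charge, at B3LYP-D3(BJ)/def2-SVP. In these terms C9-C3 has made 31% of its change in bond order at the transition state, and N6-C2 has made 28% of its change in bond order. The calculation also finds that on average the two forming bonds stand at 29% of their change in bond order. The blind forecast that the transition state would be central does not hold: the saddle point is early.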